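In the reaction as drawn, `C[CH:3]=[CH2:2].C=N[CH:6]([OH:7])[CH3:1]>>C=N[CH:6]=[O:7].C[CH:3]([CH3:2])[CH3:1]`, C3 of the alkene bears a methyl group and one hydrogen and is double-bonded to the methylene end C2, while C6 of the second molecule bears the hydroxyl oxygen O7 with its hydrogen H7, the methyl carbon C1, one hydrogen and an imine nitrogen. A class means here the same pattern of bonds that form, break or change their order, between the same elements; its members are steps of two public data sets, computed anew.

What are the two molecules? The first is propene, an alkene of three carbons. The second is an alcohol in which the carbon carrying the hydroxyl group, C6, is also joined to the nitrogen of an imine, and the other end of that imine is a methylene group. Every species is drawn without a formal charge.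

Which bonds change? Hydrogen H7 passes from oxygen to carbon: H7-O7 breaks and C2-H7 forms. The methyl carbon C1 passes from one carbon to another: C1-C6 breaks and C3-C1 forms. That makes two bonds that form and two that break. C3-C2 drops to a single bond, and C6-O7 rises to a double bond. The carbon-nitrogen double bond of the imine is drawn the same on both sides.

What do the reacting atoms make at the saddle point? They form a ring of six atoms, running C6, C1, C3, C2, H7, O7 and back to C6.

What is new in the products? C3 now bears C1 as a new methyl group, and C2 has become a methyl group through the former H7, which gives the alkane isobutane. O7 has lost its hydrogen and is a carbonyl oxygen on C6, and this formyl group stands on the imine nitrogen.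

The geometries come from B3LYP-D3(BJ)/def2-SVP; the barriers, electronic energies in the gas phase, count from the separated molecules. -0.7 kcal/mol: by so much this step's barrier moves from M06-2X/def2-TZVP, 84.2 kcal/mol, to ωB97M-V/def2-TZVP, 83.5 kcal/mol. Eight of ten of the 68 steps of its class computed alike show a move between -1.1 kcal/mol and +1.4 kcal/mol, with a median of -0.3 kcal/mol: this step lies inside that span. Between M06-2X/def2-TZVP and ωB97M-V/def2-TZVP the class's median move is small, -0.3 kcal/mol: on a next step of this class computed alike it is the allowance that counts: 1.7 kcal/mol around the barrier at M06-2X/def2-TZVP with the median added, as in eight of ten or more of these steps. On this step itself 84.2 kcal/mol with the median added gives 83.9 kcal/mol, 0.4 kcal/mol from the 83.5 kcal/mol at ωB97M-V/def2-TZVP: within that allowance; taken as it is, the barrier at M06-2X/def2-TZVP misses that at ωB97M-V/def2-TZVP by 0.7 kcal/mol; this step is one of the 68 steps counted.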